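Which bonds change when these two molecules add to each other, and in what order?

Let us take it slowly and begin at the reactant end of the path, with the two molecules as drawn: `CC(C)/[CH:9]=[N+:8]1\CCC(=O)[N-:1]1.[CH2:2]=[O:5]>>CC(C)[C@@H:9]1[N:8]2CCC(=O)[N:1]2[O:5][CH2:2]1`. As drawn, from left to right, this step is a 1,3-dipolar cycloaddition of an azomethine imine to a carbonyl group. This way round is one of two ways in which these two partners could add; calculation alone does not settle which way such partners take in an experiment.

Now read the structures atom by atom. The first molecule is built on a five-membered ring. That ring holds N1 and N8 as neighbours. N8 carries the formal plus charge and a double bond out of the ring to C9, and C9 bears the isopropyl group and one hydrogen. N1 carries the formal minus charge and is also joined to the carbonyl carbon of the ring. Two methylene groups complete the ring. The second molecule has one double bond, between C2 and O5, and two hydrogens on C2.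

Compare that with the drawing behind the arrow. Two bonds form: C9-C2 and N1-O5. C9-N8 drops to a single bond, and C2-O5 drops to a single bond. The formal charges are gone from the drawing. The product has a second five-membered ring, and the two rings share the nitrogen-nitrogen bond.

That much comes from the drawing alone. To follow the path, we need two conventions. The setting, unless another is named: electronic energy, B3LYP-D3(BJ)/def2-SVP, the gas phase, with a barrier measured from the complex of the two partners. For the bonds, the bond orders are of Wiberg's kind, in the IAO basis.

Take the two forming bonds, C9-C2 and N1-O5, at a point on the climb. The point at 51% of the stretch of the path in which the bonds change has an electronic energy at B3LYP-D3(BJ)/def2-SVP in the gas phase of 20.2 kcal/mol above the complex of the two partners, with 1.99 Å for C9-C2 (bond order 0.41), 2.30 Å for N1-O5 (0.17).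

Where does the transition state lie? 63% of the stretch of the path in which the bonds change lies before the transition state.

How high is the climb to it? For this step, the calculation finds a 21.7 kcal/mol barrier at B3LYP-D3(BJ)/def2-SVP in the gas phase, in electronic energy, above the complex of the two partners. Beside it stands a 23.6 kcal/mol barrier at ωB97M-V/def2-TZVP//B3LYP-D3(BJ)/def2-SVP in the gas phase, in electronic energy, above the complex of the two partners.

How far have the two forming bonds come at the transition state? The two forming bonds have made 51% of their change in bond order at the transition state, on average: by that measure (under 40% early, over 60% late) it is central; where it lies on the way, in per cent of the stretch, is another measure.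

Which of the two new bonds has come further there? C9-C2 is further along than N1-O5 at the transition state.

Do the two bonds change together or one after the other? Along the path C9-C2 changes before N1-O5. In numbers, C9-C2 reaches half of its change at 54% of the stretch of the path in which the bonds change, and N1-O5 reaches half of its change at 75% of that stretch. The path has a single stage.

Beyond the transition state, the bonds to look at are again C9-C2 and N1-O5. The point at 98% of the stretch of the path in which the bonds change has an electronic energy at B3LYP-D3(BJ)/def2-SVP in the gas phase of 19.1 kcal/mol above the complex of the two partners, with 1.58 Å for C9-C2 (bond order 0.93), 1.67 Å for N1-O5 (0.71). For the whole step, the calculation gives a reaction energy of 18.0 kcal/mol at B3LYP-D3(BJ)/def2-SVP in the gas phase, in electronic energy, between the minima at the two ends of the path.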